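`Cl[C:2]#[N+:1][N-:8]c1ccccc1.Fc1cccc([C:6]#[CH:3])c1`

Two bonds have to be made, C2-C3 and N8-C6, and you can read both off the reaction as drawn: `Cl[C:2]#[N+:1][N-:8]c1ccccc1.Fc1cccc([C:6]#[CH:3])c1>>Fc1cccc(-[c:6]2[n:8](-c3ccccc3)[n:1][c:2](Cl)[cH:3]2)c1`. As drawn, from left to right, this step is a 1,3-dipolar cycloaddition of a nitrile imine to an alkyne.

What is the molecule on the left? It is the nitrile imine, an open chain in which C2 carries a chlorine and is triply bonded to N1, and N1 is bonded to N8. N1 bears a formal positive charge, N8 bears a formal negative charge, and N8 carries a phenyl ring. And its partner? That is the alkyne, with a triple bond between C3 and C6. C3 carries one hydrogen, and C6 carries a benzene ring with a fluorine meta to the alkyne.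

What do you find on the right? There is one neutral molecule, a pyrazole, whose ring of five atoms runs C6, N8, N1, C2, C3 and back to C6. Which end of the alkyne is joined to which end of the nitrile imine? As drawn, the ring-bearing C6 is bonded to N8, and the hydrogen-bearing C3 is bonded to C2. The phenyl ring and the fluorinated ring therefore stand on neighbouring atoms of the product.

And what has gone? No atom leaves either molecule. What you lose from the drawing are the two triple bonds, C2-N1 and C3-C6, and the two formal charges; both atom pairs are now bonded within the ring.

Only the level of the energy changes: the geometries are those of B3LYP-D3(BJ)/def2-SVP; each reaction energy is taken between the separate, relaxed molecules of the two sides; electronic energies in the gas phase are used throughout. The reaction energy of this step is -111.1 kcal/mol at M06-2X/def2-TZVP, -116.2 kcal/mol at ωB97M-V/def2-TZVP: a shift of -5.1 kcal/mol. In this class, with 384 steps counted, the median shift is -4.0 kcal/mol and eight of ten fall between -5.1 kcal/mol and -3.1 kcal/mol; this step, one of those counted, lies at the lower end of that span. As to a further step of the class, take 4.0 kcal/mol off its reaction energy at M06-2X/def2-TZVP to estimate the one at ωB97M-V/def2-TZVP, usually to within 1.1 kcal/mol, as far as that span reaches from the median; what the margin covers is the shift's spread among the counted steps, not the error of either level. Worked on this step, -111.1 kcal/mol less 4.0 kcal/mol makes -115.1 kcal/mol; the calculation at ωB97M-V/def2-TZVP has -116.2 kcal/mol, 1.1 kcal/mol away, inside the margin.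

How often such an estimate holds was counted on some computed cases of the class; for further cases it may hold less often.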